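How much does the barrier of the step `C[C:9]#[C:8]C.Fc1c(F)c(F)c([S:2][OH:5])c(F)c1F>>C/[CH:9]=[C:8](\C)[S@:2](c1c(F)c(F)c(F)c(F)c1F)=[O:5]` move when the pentafluorophenyl group on S2 gives way to a 2-furyl group? Both reactions start from the same alkyne, `C[C:9]#[C:8]C`. Its partner is `[OH:5][S:2]c1c(F)c(F)c(F)c(F)c1F` in the pentafluorophenyl member and `[OH:5][S:2]c1ccco1` in the 2-furyl member, and the products as drawn are `C/[CH:9]=[C:8](\C)[S@@:2](=[O:5])c1c(F)c(F)c(F)c(F)c1F` and `C/[CH:9]=[C:8](\C)[S@:2](=[O:5])c1ccco1`. The drawing shows what has to happen in each case: H5 passes from O5 to C9, S2 joins C8, the single bond S2-O5 becomes a double bond, and the triple bond C9-C8 becomes a double bond. Two bonds form, C9-H5 and C8-S2, and one breaks, O5-H5.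

The varied group is a six-membered carbon ring bearing five fluorine atoms in one member, and a five-membered ring holding one oxygen atom, attached through the carbon beside that oxygen, in the other. Either ring sits directly on S2, an atom that gains a bond in the step. S2 also carries O5, the atom that loses H5. Does the exchange touch the barrier, and in which direction? Does it touch the energy of the whole step?

Throughout, unless something else is named, an energy here is an electronic energy at ωB97M-V/def2-TZVP on geometries from B3LYP-D3(BJ)/def2-SVP in the gas phase and a barrier is counted from the separated molecules. In the calculation, from the pentafluorophenyl member to the 2-furyl member the barrier in electronic energy above the separated molecules at ωB97M-V/def2-TZVP//B3LYP-D3(BJ)/def2-SVP in the gas phase goes up by 1.4 kcal/mol, from 19.2 kcal/mol to 20.6 kcal/mol.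

Now the two transition states, where bond orders are Wiberg bond orders in the IAO basis, at B3LYP-D3(BJ)/def2-SVP. The bond at the atom that carries the group is C8-S2: how far has it come in each member? Next is O5-H5, on the atom bonded to S2: how far has it gone? Then C9-H5, at the alkyne carbon that takes up the hydrogen. And how evenly do the three change? Side by side, the two members are about the same in the mean share of their change in bond order that the three forming and breaking bonds have made, the share of its change in bond order that C9-H5 has made, the share of its change in bond order that C8-S2 has made, the share of its change in bond order that O5-H5 has made and the synchronicity, all at the transition state. Along the path, the transition state is central in both members.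

H5 stands between O5 and C9 at the saddle point, and within each member these two bonds can be set against each other. At the transition state of the pentafluorophenyl member, O5-H5 and C9-H5 are about equally far along, and at the transition state of the 2-furyl member, O5-H5 and C9-H5 are about equally far along.

Where does the step end? The calculation finds that the reaction energy in electronic energy between the separate, relaxed molecules of the two sides at ωB97M-V/def2-TZVP//B3LYP-D3(BJ)/def2-SVP in the gas phase for the pentafluorophenyl member, -23.7 kcal/mol, is lower than that for the 2-furyl member, -21.4 kcal/mol. For the method behind the geometries, the barrier in electronic energy above the separated molecules at B3LYP-D3(BJ)/def2-SVP in the gas phase for the pentafluorophenyl member, 12.9 kcal/mol, and that for the 2-furyl member, 13.8 kcal/mol, are about the same.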